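In `C[C@@:4]([N+](=O)[O-])([CH2:3][CH:6]=[CH2:9])[CH:1]=[CH2:2]>>C/[C:4]([N+](=O)[O-])=[CH:1]/[CH2:2][CH2:9][CH:6]=[CH2:3]`, C9-C2 forms and C3-C4 breaks. As drawn, from left to right, this step is a Cope rearrangement.

What is the reactant? It is an open-chain diene built around C4, a quaternary carbon and a stereocentre as drawn. C4 bears a methyl group, a nitro group attached through its nitrogen, C1 and C3. C1 is double-bonded to C2, a methylene end. C3 is a methylene carbon joined to C6, and C6 is double-bonded to C9, the other methylene end.

Which atoms react? Six carbons do, and read along the chain they run C2, C1, C4, C3, C6, C9. The two double bonds stand at the ends of this chain, with the single bond C3-C4 at its centre. The methyl and nitro groups both stand on C4. C1, C2, C3, C6 and C9 carry hydrogen and no other group.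

What happens to the remaining bonds? C6-C3 rises to a double bond and C4-C1 rises to a double bond. C9-C6 drops to a single bond and C1-C2 drops to a single bond. At the saddle point the six reacting atoms form a ring of six atoms, a chair.

What is new in the product? It is an open chain with a new carbon-carbon link, C9-C2, between two methylene carbons. C4 now bears the methyl group, the nitro group and a double bond to C1, and it is no stereocentre. C3 is now a methylene end, double-bonded to C6.

Counted from the reactant at its lowest located minimum: electronic energies, gas phase, geometries from B3LYP-D3(BJ)/def2-SVP throughout. This step's barrier reads 35.3 kcal/mol at M06-2X/def2-TZVP and 37.6 kcal/mol at ωB97M-V/def2-TZVP, a move by +2.3 kcal/mol. Its class, 506 steps computed alike, has a median of +2.2 kcal/mol for that change, with eight of ten from +1.8 kcal/mol to +2.8 kcal/mol: this step lies inside that span. What to allow for on a next step of this class computed alike: 0.6 kcal/mol around the barrier at M06-2X/def2-TZVP with the class's median added, as in eight of ten or more of these steps. For this step the sum is 37.5 kcal/mol and the barrier at ωB97M-V/def2-TZVP 37.6 kcal/mol: 0.1 kcal/mol apart, within the allowance.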